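`O=CO[CH2:5][CH:9]=O`

As drawn, one reacting carbon, C5, is a methylene carbon carrying the oxygen of a formyloxy group, and its neighbour, C9, is the carbon of an aldehyde group: the reactant `O=CCOC=O` is the formate ester of glycolaldehyde. The step under discussion is `O=CO[CH2:5][CH:9]=O>>[H][H].O=CO[CH:5]=[C:9]=O`. By its class are meant the steps of two public data sets, computed anew, that share its pattern of bonds formed, broken and changed in order between the same elements.

C5 bears two hydrogens. H5 is the one that reacts, and the other stays on C5 and carries no label. The fourth bond at C5 goes to C9, and the ester oxygen links C5 to the formate carbon, which holds its own hydrogen and its own carbonyl oxygen. C9 bears H9, its carbonyl oxygen and C5. The two hydrogens that leave therefore sit on neighbouring carbons, one on each, within a single molecule, and no second reactant takes part.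

Two bonds break: C9-H9 and C5-H5. One bond forms: H9-H5, between two atoms that start out on different carbons. C9-C5 rises to a double bond. Every carbon-oxygen bond keeps its drawn order from reactant to product, and the formate carbon and its hydrogen stand outside the set of reacting atoms. At the saddle point, C5, C9, H9 and H5 form a ring of four atoms.

The products are the hydrogen molecule `[H][H]` and the ketene `O=[C:9]=[CH:5]OC=O`. New in the ketene is the C9-C5 double bond: C9 now bears C5 and its carbonyl oxygen alone, and C5 bears one hydrogen and the formyloxy group.

Electronic energies in the gas phase, barriers from the minimum at the reactant end of the path; both levels on geometries from B3LYP-D3(BJ)/def2-SVP. Between M06-2X/def2-TZVP and ωB97M-V/def2-TZVP this step's barrier moves by -1.3 kcal/mol: from 85.1 kcal/mol to 83.8 kcal/mol. Over 89 steps of the class, computed alike, that change has a median of -0.5 kcal/mol; its middle eight tenths run from -2.1 kcal/mol to +0.2 kcal/mol: this step lies inside that span. A small median move, -0.5 kcal/mol: what counts on a next step of this class computed alike is the allowance, 1.6 kcal/mol around the barrier at M06-2X/def2-TZVP with the median added: it held in eight of ten or more of these steps. This step's own sum, 84.6 kcal/mol, misses its barrier at ωB97M-V/def2-TZVP by 0.8 kcal/mol: within the allowance; with nothing added the two barriers lie 1.3 kcal/mol apart; this step is itself among the 89 steps counted.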